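Take `Br[C:8]#[N+:1][O-:9].COC(=O)[C:4]#[C:3]C(C)(C)C>>COC(=O)[c:4]1[c:8](Br)[n:1][o:9][c:3]1C(C)(C)C`: C8-C4 and O9-C3 are the bonds to make, but which are broken, and what is each molecule?

As drawn, from left to right, this step is a 1,3-dipolar cycloaddition of a nitrile oxide to an alkyne. In `[O-:9][N+:1]#[C:8]Br`, bromine is attached to C8, C8 is triple-bonded to N1, N1 carries the positive formal charge and O9 the negative one. The other molecule on the left, `COC(=O)[C:4]#[C:3]C(C)(C)C`, is the alkyne: C4 and C3 are joined by the triple bond, C4 bears a methyl ester group, and C3 bears a tert-butyl group. The right side holds one molecule, `COC(=O)[c:4]1[c:8](Br)[n:1][o:9][c:3]1C(C)(C)C`, an isoxazole whose five-membered ring runs C4, C8, N1, O9, C3. The new bond C8-C4 joins the carbon of the nitrile oxide to the alkyne carbon bearing the ester group, and the new bond O9-C3 joins the oxygen of the nitrile oxide to the alkyne carbon bearing the tert-butyl group. Between the labelled atoms, no bond breaks outright: C8-N1 is drawn triple on the left and double in the ring, and C4-C3 is likewise drawn triple on the left and double in the ring. The formal charges on N1 and O9 are gone in the product.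

Reaction energies are differences between the separate, relaxed molecules of the two sides; the two levels differ in how the energy is computed, not in the structures: the geometries are those of B3LYP-D3(BJ)/def2-SVP; the energies are electronic, in the gas phase. From B3LYP/def2-SVP to B3LYP-D3(BJ)/def2-SVP this step's reaction energy goes from -82.4 kcal/mol to -91.6 kcal/mol; that is a shift of -9.2 kcal/mol. Over 231 counted steps of this class, the same change of level shifts the reaction energy by -7.0 kcal/mol in the median, by -8.5 kcal/mol to -5.4 kcal/mol in eight of ten; among those counted, this step lies under that span. On a further step of the class, take 7.0 kcal/mol off its reaction energy at B3LYP/def2-SVP to estimate the one at B3LYP-D3(BJ)/def2-SVP, with a margin of 1.6 kcal/mol, as far as that span reaches from the median; such a margin covers the move from one level to the other and says nothing of the error left at the second. Applied to this step, the rule turns -82.4 kcal/mol into -89.4 kcal/mol (less 7.0 kcal/mol); the calculation at B3LYP-D3(BJ)/def2-SVP has -91.6 kcal/mol; the difference, 2.2 kcal/mol, is outside the margin.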